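I start with the drawing. Here is the step: `C[N+:5](=[CH2:9])[N-:6]C(=O)C(F)(F)F.C1CC1[C:8]#[CH:4]>>C[N:5]1[CH2:9][C:8](C2CC2)=[CH:4][N:6]1C(=O)C(F)(F)F`. N5 carries a methyl group and a formal plus charge. C9 is a methylene end, double-bonded to N5. N6 carries a formal minus charge and the trifluoroacetyl group. On the other molecule, C8 and C4 share a triple bond. C8 bears the cyclopropyl group, and C4 bears a hydrogen.

Now I match the ends. Two bonds form: C9-C8 and N6-C4. C9-N5 drops to a single bond. C8-C4 drops to a double bond. The product holds a ring of five atoms, and both nitrogens keep their groups. As drawn, from left to right, this step is a 1,3-dipolar cycloaddition of an azomethine imine to an alkyne.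

I need the source of the structures next. The saddle point and the minima on both sides were optimised at B3LYP-D3(BJ)/def2-SVP. Every other level here is a single point on those structures. How high is the barrier at the level that found them? What does each other level give? What reaction energy comes with each?

I fix the convention now: what follows is electronic energy at B3LYP-D3(BJ)/def2-SVP in the gas phase, with each barrier counted from the separated molecules, wherever nothing else is named. I begin with the level that found the structures. The calculation gives a barrier of 8.0 kcal/mol in electronic energy above the separated molecules at B3LYP-D3(BJ)/def2-SVP in the gas phase.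

I take the others one functional after another, one basis set after another. First in line stands a barrier of 7.2 kcal/mol in electronic energy above the separated molecules at B3LYP-D3(BJ)/6-31G(d)//B3LYP-D3(BJ)/def2-SVP in the gas phase. Next I write down a barrier of 12.2 kcal/mol in electronic energy above the separated molecules at B3LYP-D3(BJ)/def2-TZVP//B3LYP-D3(BJ)/def2-SVP in the gas phase. With the functional changed, the calculation has a barrier of 7.1 kcal/mol in electronic energy above the separated molecules at PBE0-D3(BJ)/def2-SVP//B3LYP-D3(BJ)/def2-SVP in the gas phase. Beside it I place a barrier of 10.5 kcal/mol in electronic energy above the separated molecules at PBE0-D3(BJ)/def2-TZVP//B3LYP-D3(BJ)/def2-SVP in the gas phase. The final entry is a barrier of 13.3 kcal/mol in electronic energy above the separated molecules at ωB97X-D/6-311+G(d,p)//B3LYP-D3(BJ)/def2-SVP in the gas phase.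

Now the product side, in the same sequence. The computed value I start from is a reaction energy of -60.3 kcal/mol in electronic energy between the separate, relaxed molecules of the two sides at B3LYP-D3(BJ)/def2-SVP in the gas phase. Then I note a reaction energy of -60.5 kcal/mol in electronic energy between the separate, relaxed molecules of the two sides at B3LYP-D3(BJ)/6-31G(d)//B3LYP-D3(BJ)/def2-SVP in the gas phase. After it comes a reaction energy of -51.8 kcal/mol in electronic energy between the separate, relaxed molecules of the two sides at B3LYP-D3(BJ)/def2-TZVP//B3LYP-D3(BJ)/def2-SVP in the gas phase. The next entry is a reaction energy of -69.2 kcal/mol in electronic energy between the separate, relaxed molecules of the two sides at PBE0-D3(BJ)/def2-SVP//B3LYP-D3(BJ)/def2-SVP in the gas phase. I add a reaction energy of -62.2 kcal/mol in electronic energy between the separate, relaxed molecules of the two sides at PBE0-D3(BJ)/def2-TZVP//B3LYP-D3(BJ)/def2-SVP in the gas phase. I close this list with a reaction energy of -58.7 kcal/mol in electronic energy between the separate, relaxed molecules of the two sides at ωB97X-D/6-311+G(d,p)//B3LYP-D3(BJ)/def2-SVP in the gas phase.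

That leaves the barriers set against the level of the geometry. How large is each shift? I keep the same sequence. Going from B3LYP-D3(BJ)/def2-SVP to B3LYP-D3(BJ)/6-31G(d)//B3LYP-D3(BJ)/def2-SVP, in electronic energy in the gas phase, moves the barrier, counted from the separated molecules, by 0.8 kcal/mol: the two values count as about the same. Then the next pair: going from B3LYP-D3(BJ)/def2-SVP to B3LYP-D3(BJ)/def2-TZVP//B3LYP-D3(BJ)/def2-SVP, in electronic energy in the gas phase, raises the barrier, counted from the separated molecules, by 4.2 kcal/mol. I turn to the third: going from B3LYP-D3(BJ)/def2-SVP to PBE0-D3(BJ)/def2-SVP//B3LYP-D3(BJ)/def2-SVP, in electronic energy in the gas phase, moves the barrier, counted from the separated molecules, by 0.9 kcal/mol: the two values count as about the same. On to the fourth: going from B3LYP-D3(BJ)/def2-SVP to PBE0-D3(BJ)/def2-TZVP//B3LYP-D3(BJ)/def2-SVP, in electronic energy in the gas phase, raises the barrier, counted from the separated molecules, by 2.5 kcal/mol. One remains: going from B3LYP-D3(BJ)/def2-SVP to ωB97X-D/6-311+G(d,p)//B3LYP-D3(BJ)/def2-SVP, in electronic energy in the gas phase, raises the barrier, counted from the separated molecules, by 5.3 kcal/mol.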